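Look at what sits around the reacting atoms in `C[N:4]=[C:7]=Nc1ccc(F)cc1.[O:8]=[CH:5][OH:2]>>C[NH:4]/[C:7](=N/c1ccc(F)cc1)[O:8][CH:5]=[O:2]`. On the left, C7 stands between two nitrogens and is doubly bonded to both. N4 carries a methyl group, and the other nitrogen carries a phenyl ring with a fluorine on it. In the second molecule, C5 bears one hydrogen, a doubly bonded O8 and a singly bonded O2, and O2 carries H2.

The step drawn here, read from left to right, is an addition of a carboxylic acid to a carbodiimide over a ring of six, giving the O-acylisourea. Partner A is `C[N:4]=[C:7]=Nc1ccc(F)cc1`, which bears N4 and C7, and partner B is `[O:8]=[CH:5][OH:2]`, which bears O2, H2, C5 and O8.

Comparing the two sides of the drawing, two bonds form, N4-H2 and C7-O8, and one breaks, O2-H2. Three more bonds are redrawn: N4-C7 drops to a single bond, O8-C5 drops to a single bond, and C5-O2 rises to a double bond. To follow these changes along the path I need one definition: by bond order is meant the Wiberg bond order in the IAO basis, by charge the IAO charge.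

That leaves me with a few practical questions. Does H2 cross from O2 to N4 while C7-O8 forms, or does one of these changes run ahead of the others? Which partner gives up electrons on the way? What does it cost to bend each partner into shape?

I start with the geometry. The optimised saddle point has 1.16 Å for N4-H2 and 2.14 Å for C7-O8 and 1.35 Å for O2-H2 at the transition state. For comparison, the ends of the path have O2-H2 at 1.00 Å at the reactant end of the path, N4-H2 at 1.02 Å at the product end of the path and C7-O8 at 1.41 Å.

How far has each bond come? N4-H2 has made 60% of its change in bond order at the transition state, and O2-H2 has made 61% of its change in bond order. C7-O8 has made 23% of its change in bond order. On the matter of sequence, along the path N4-H2 changes before C7-O8, and along the path O2-H2 and N4-H2 change together. Along the path the bonds change in one stage.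

Which motion carries the molecules over the top? The saddle point has a single imaginary frequency of 538i cm-1. In that motion, O2-H2 makes up 57% of the stretching of the three forming and breaking bonds in the imaginary mode.

Where does it lie between the two ends? The transition state is central, and on average the three forming and breaking bonds stand at 48% of their change in bond order at the transition state.

Now the electrons. Partner A has given up 0.23 e of charge at the transition state, and partner B has taken up 0.23 e of charge at the transition state.

How high is the climb? Before any energy, the convention: unless something else is named, an energy here is an electronic energy at B3LYP-D3(BJ)/def2-SVP in the gas phase and a barrier is counted from the separated molecules. The calculation arrives at a barrier of 1.2 kcal/mol above the separated molecules, in electronic energy at B3LYP-D3(BJ)/def2-SVP in the gas phase. The second starting point gives a barrier of 15.2 kcal/mol above the complex of the two partners, in electronic energy at B3LYP-D3(BJ)/def2-SVP in the gas phase. Counted from the complex of the two partners the barrier in electronic energy at B3LYP-D3(BJ)/def2-SVP in the gas phase is 14.0 kcal/mol higher than counted from the separated molecules. The depth of the complex is no sharp number here: in a double-zeta basis close partners borrow each other's basis functions, and that lowers both the complex and the transition state by a few kcal/mol against the separated molecules.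

Next comes the bill for bending the two partners. The electronic distortion energy of partner B at B3LYP-D3(BJ)/def2-SVP in the gas phase, 40.1 kcal/mol, is larger than that of partner A, 15.5 kcal/mol. The 15.5 kcal/mol of electronic energy to distort partner A, the 40.1 kcal/mol of electronic energy to distort partner B and the electronic interaction energy of -54.4 kcal/mol between them add up to the barrier of 1.2 kcal/mol in electronic energy above the separated molecules at B3LYP-D3(BJ)/def2-SVP in the gas phase.

Where does the step end? On the right of the drawing stands the O-acylisourea, and the step closes with a -20.2 kcal/mol reaction energy between the separate, relaxed molecules of the two sides, in electronic energy at B3LYP-D3(BJ)/def2-SVP in the gas phase.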